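What did the forecaster think on first seeing the structures? The forecaster reasoned that the cyanate would shift across the allyl unit in one cyclic move. I start from the same drawing. The reactant is `N#Cc1ccc([C@H:3]([CH:8]=[CH2:6])[O:9][C:2]#[N:1])cc1`. C3 carries the aryl ring with its cyano group, the vinyl group C8 and C6, and the oxygen O9. O9 is bound to C2, and C2 is triply bound to N1. The product is `N#Cc1ccc(/[CH:3]=[CH:8]\[CH2:6][N:1]=[C:2]=[O:9])cc1`. I read off the changes. O9-C3 breaks. N1-C6 forms. C3-C8 rises to a double bond. C8-C6 drops to a single bond. C2-O9 rises to a double bond. N1-C2 drops to a double bond. The reacting atoms C3, C8, C6, N1, C2 and O9 make a ring of six atoms at the transition state.

Now the forecaster's argument, step by step. The forecaster reasoned that stretching the bond from oxygen to the benzylic carbon should be eased by the aryl ring next to it. It thought that the cyano group on that ring would temper this help but should leave some of it. The forecaster judged the cyanate nitrogen a weak nucleophile toward the plain terminal alkene carbon, so the new bond was expected to be still long at the saddle point. The breaking bond was expected to be stretched, and the forming contact was expected to be somewhat longer than that. The forecaster assumed a strongly downhill conversion, since it thought the isocyanate the more stable partner and expected the new alkene to gain conjugation with the ring. From that the forecaster inferred that the saddle point should sit early on the path. The barrier was expected to stay moderate, since the forecaster pictured a well organised cyclic arrangement with benzylic help.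

I turn to the optimised saddle point, and I take the breaking bond as my entry. At the start I find O9-C3 at 1.48 Å at the reactant end of the path. The saddle point has O9-C3 at 2.03 Å at the transition state. The forecast of 2.00 Å for O9-C3 was 0.03 Å too short, which counts as a hit.

Next the contact between nitrogen and the terminal carbon. The computed geometry shows N1-C6 at 2.56 Å. On this distance, the forecast of 2.25 Å for N1-C6 was 0.31 Å too short. For scale, the finished bond is N1-C6 at 1.43 Å at the product end of the path.

How far have the two bonds come? I need a definition here: by bond order is meant the Wiberg bond order in the IAO basis, by charge the IAO charge, at B3LYP-D3(BJ)/def2-SVP. With that settled, O9-C3 has made 59% of its change in bond order at the transition state. At the other end of the ring, N1-C6 has made 13% of its change in bond order. I commit to the sequence: along the path O9-C3 changes before N1-C6. As a mean, the two forming and breaking bonds have made 36% of their change in bond order on average at the transition state. Where the saddle point lies on the path: the blind forecast that the transition state would be early holds: the transition state is early.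

Only the energies remain. The convention comes before any of them: barriers are counted from the minimum at the reactant end of the path; unless something else is named they are given in electronic energy, in the gas phase, at M06-2X/def2-TZVP//B3LYP-D3(BJ)/def2-SVP. I look at the whole step, and the calculation finds a reaction energy in electronic energy between the minima at the two ends of the path at M06-2X/def2-TZVP//B3LYP-D3(BJ)/def2-SVP in the gas phase that comes to -27.6 kcal/mol. Then the climb. The saddle point stands behind a barrier of 19.1 kcal/mol in electronic energy above the minimum at the reactant end of the path at M06-2X/def2-TZVP//B3LYP-D3(BJ)/def2-SVP in the gas phase. Against that number, the blind forecast of 22.0 kcal/mol for the barrier in electronic energy above the minimum at the reactant end of the path at M06-2X/def2-TZVP//B3LYP-D3(BJ)/def2-SVP in the gas phase was 2.9 kcal/mol too high.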